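Exam question: for the step `C[C:8](=[O:7])[C:1](C(F)(F)F)=[C:2]=[O:3].C[C:5](C(F)(F)F)=[O:6]>>C[C:8]1=[C:1](C(F)(F)F)[C:2](=[O:3])[O:6][C@:5](C)(C(F)(F)F)[O:7]1`, which bonds change, and where does its barrier stand between two calculations on one set of geometries, within its class and for a next step of that class?

As drawn, from left to right, this step is a [4+2] cycloaddition of an alpha-oxoketene with a carbonyl compound to a 1,3-dioxin-4-one.

Two new bonds have to be made, O7-C5 and C2-O6, and no bond breaks as drawn. In the same step O7-C8 drops to a single bond, C1-C2 drops to a single bond, and C5-O6 drops to a single bond, while C8-C1 rises to a double bond. C2-O3 is drawn as a double bond on both sides of the arrow.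

The alpha-oxoketene `C[C:8](=[O:7])[C:1](C(F)(F)F)=[C:2]=[O:3]` brings a chain of four atoms: O7, C8, C1 and C2. C8 carries a methyl group and its double bond to O7. C1 carries a trifluoromethyl group and stands between C8 and C2. C2 is the middle carbon of the ketene unit, with double bonds to C1 and O3 and no substituent. The carbonyl compound `C[C:5](C(F)(F)F)=[O:6]` brings two atoms, C5 and O6. C5 carries a methyl group and a trifluoromethyl group beside its double bond to O6. The two ends of the chain meet the two atoms of this double bond: O7 joins C5, and C2 joins O6.

The product `C[C:8]1=[C:1](C(F)(F)F)[C:2](=[O:3])[O:6][C@:5](C)(C(F)(F)F)[O:7]1` holds a new six-membered ring, closed through O7-C5 and C2-O6. C5 is now a stereocentre bearing the methyl group, the trifluoromethyl group, O6 and O7.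

On geometries from B3LYP-D3(BJ)/def2-SVP throughout: electronic energies in the gas phase, with barriers from the complex of the two partners. Counted from the separated molecules this step's barrier at B3LYP-D3(BJ)/def2-SVP is negative, -2.0 kcal/mol: the two first bind to a complex 9.0 kcal/mol below them, and the saddle point still lies below where they started; so the barriers here count from that complex. The depth of the complex is no sharp number here: in a double-zeta basis close partners borrow each other's basis functions, and that lowers both the complex and the transition state by a few kcal/mol against the separated molecules. From B3LYP-D3(BJ)/def2-SVP to B3LYP-D3(BJ)/def2-TZVP this step's barrier goes from 7.0 kcal/mol to 9.9 kcal/mol: by +2.9 kcal/mol. Of its class 248 steps are computed alike: for them that move has a median of +1.7 kcal/mol, and eight of ten lie between +0.8 kcal/mol and +2.4 kcal/mol: this step lies over the upper end of that span. A next step of this class computed alike: its barrier at B3LYP-D3(BJ)/def2-SVP plus the class's median, give or take 0.9 kcal/mol, is what to expect at B3LYP-D3(BJ)/def2-TZVP: it held in eight of ten or more of these steps. This step's own sum, 8.7 kcal/mol, misses its barrier at B3LYP-D3(BJ)/def2-TZVP by 1.2 kcal/mol: more than the allowance; with nothing added the two barriers lie 2.9 kcal/mol apart; this step is itself among the 248 steps counted.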